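What can be read off the drawing before anything is computed? One partner, `C[Si](C)(C)C[C:7]([CH:5]=[CH2:3])=[CH2:4]`, is a diene with the ends C3 and C4. C7 carries the trimethylsilylmethyl group and is bonded directly to C4, while C5 stands between C7 and C3. The other partner, `N#C[C:2]#[CH:1]`, is an alkyne in which C2 carries the cyano group and C1 carries a hydrogen.

Each end of the diene must meet one end of the alkyne, which leaves two possible pairings. Two new bonds form in either case, and the ring drawn in each product holds six atoms. The meta path is drawn as `C[Si](C)(C)C[C:7]([CH:5]=[CH2:3])=[CH2:4].N#C[C:2]#[CH:1]>>C[Si](C)(C)C[C:7]1=[CH:5][CH2:3][CH:1]=[C:2](C#N)[CH2:4]1`: C3-C1 and C4-C2 form. The para path is drawn as `C[Si](C)(C)C[C:7]([CH:5]=[CH2:3])=[CH2:4].N#C[C:2]#[CH:1]>>C[Si](C)(C)C[C:7]1=[CH:5][CH2:3][C:2](C#N)=[CH:1][CH2:4]1`: C3-C2 and C4-C1 form. On both, C5-C7 rises to a double bond, C1-C2 drops from a triple to a double bond, and C3-C5 and C7-C4 drop to single bonds. In the meta product C4 stands between C7 and C2, whereas in the para product C4 and C1 stand between them.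

The drawing settles which atoms are joined and nothing beyond that. What could anyone say about the barriers before computing them? The forecaster reasoned that the silylmethyl group on C7 should act as a donor and put the largest amplitude of the diene's occupied orbital on C4. It reasoned that the cyano group on C2 should put the largest amplitude of the alkyne's vacant orbital on C1. The forecaster judged that joining C4 to C1 would be the best match of the two partners. The forecaster thought that the meta pairing would waste the polarization of both partners. The forecaster expected that the para path would have the lower barrier.

For the energies, here the level is ωB97M-V/def2-TZVP//B3LYP-D3(BJ)/def2-SVP in the gas phase, energies are told in electronic energy and a barrier is measured from the separated molecules, save where something else is named. The blind forecast that the para path would have the lower barrier does not hold: the barrier in electronic energy above the separated molecules at ωB97M-V/def2-TZVP//B3LYP-D3(BJ)/def2-SVP in the gas phase on the meta path, 18.3 kcal/mol, and that on the para path, 18.1 kcal/mol, are about the same.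

How wide is the gap between those two figures? The barrier in electronic energy above the separated molecules at ωB97M-V/def2-TZVP//B3LYP-D3(BJ)/def2-SVP in the gas phase of the para path and that of the meta path lie 0.2 kcal/mol apart, which counts as about the same. The para path and the meta path lie too close to name a winner.

Do the products separate the two paths? The answer lies at the end of each path: the reaction energy in electronic energy between the separate, relaxed molecules of the two sides at ωB97M-V/def2-TZVP//B3LYP-D3(BJ)/def2-SVP in the gas phase on the meta path, -69.4 kcal/mol, and that on the para path, -69.2 kcal/mol, are about the same.

What has to be known next is the state of the bonds at each saddle point. For that, the charges are IAO charges and the bond orders are of Wiberg's kind, in the IAO basis, at B3LYP-D3(BJ)/def2-SVP. Where do the saddle points stand along their paths? The transition state is early in both paths. Do the progress of the forming bonds and the charges on the diene ends tell the paths apart? The two paths are about the same in the mean share of their change in bond order that the two forming bonds have made, the charge on C3 and the charge on C4, all at the transition state.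

That leaves the balance between the two forming bonds to examine. The synchronicity at the meta transition state, 0.70, is larger than that at the para transition state, 0.60. Which bond stands out on each path? Taking the meta path, at the meta transition state, C4-C2 is less advanced than C3-C1. Turning to the para path, C4-C1 is further along than C3-C2 at the para transition state.

What do the alkyne carbons carry at these points? The meta saddle point has a charge of -0.14 e on C1 at the meta transition state and a charge of -0.09 e on C2. The para saddle point has a charge of -0.14 e on C1 at the para transition state and a charge of -0.10 e on C2.

A final question concerns the level used for the geometries: what barriers does it give by itself? The barrier in electronic energy above the separated molecules at B3LYP-D3(BJ)/def2-SVP in the gas phase on the meta path, 11.3 kcal/mol, and that on the para path, 10.7 kcal/mol, are about the same.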